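`CC[C:7]#[N+:5][CH2-:1].C/[CH:4]=[CH:8]\OC(F)(F)F`

An ethyl group sits on C7 of `CC[C:7]#[N+:5][CH2-:1]`, next to N5, which carries a formal positive charge and is joined on its other side to the methylene end C1 with its formal negative charge. A methyl group sits on C4 of `C/[CH:4]=[CH:8]\OC(F)(F)F`, and the oxygen of a trifluoromethoxy group sits on C8, the other carbon of the double bond; the methyl group and that oxygen are drawn cis to each other. The drawn product is `CC[C:7]1=[N:5][CH2:1][C@H:4](C)[C@@H:8]1OC(F)(F)F`. It has a five-membered ring. Going round that ring, C1 is bound to N5, N5 to C7, C7 to C8, C8 to C4 and C4 back to C1. The ethyl group stays on C7, the methyl group on C4 and the trifluoromethoxy group on C8, and the formal charges are gone.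

The step drawn here, read from left to right, is a 1,3-dipolar cycloaddition of a nitrile ylide to an alkene. Reading the two sides against each other, two bonds form, C7-C8 and C1-C4, while C8-C4 drops to a single bond and C7-N5 drops from a triple to a double bond. Each new bond joins one end of the chain C1, N5, C7 to one carbon of the alkene: C7 is joined to the carbon with the oxygen, and C1 to the carbon with the methyl group.

For the numbers that enter from here on, unless something else is named, an energy here is an electronic energy at B3LYP-D3(BJ)/def2-SVP in the gas phase and a barrier is counted from the complex of the two partners. Bond orders are Wiberg bond orders in the IAO basis and charges are IAO charges. The path runs in one stage. Where does the transition state lie? The transition state is reached at 41% of the stretch of the path in which the bonds change. The atoms to look at there are C7, C8, C1 and C4: at 41% of the stretch of the path in which the bonds change, the electronic energy at B3LYP-D3(BJ)/def2-SVP in the gas phase is 11.4 kcal/mol above the complex of the two partners, with C7-C8 at 2.35 Å (bond order 0.23), C1-C4 at 2.56 Å (0.23). For the climb to that transition state, the calculation gives a barrier that comes to 11.4 kcal/mol in electronic energy above the complex of the two partners at B3LYP-D3(BJ)/def2-SVP in the gas phase. Beside it stands a barrier that comes to 12.3 kcal/mol in electronic energy above the complex of the two partners at ωB97M-V/def2-TZVP//B3LYP-D3(BJ)/def2-SVP in the gas phase.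

Do the two new bonds change one after the other, or in concert? Along the path C1-C4 and C7-C8 change together. C7-C8 reaches half of its change at 59% of the stretch of the path in which the bonds change, and C1-C4 reaches half of its change at 58% of that stretch. Beyond the transition state, the atoms to look at are again C7, C8, C1 and C4: at 74% of the stretch of the path in which the bonds change, the electronic energy at B3LYP-D3(BJ)/def2-SVP in the gas phase is 9.4 kcal/mol below the complex of the two partners, with C7-C8 at 1.99 Å (bond order 0.70), C1-C4 at 2.08 Å (0.73). From the point at 74% of that stretch the energy has 55.3 kcal/mol yet to fall to the minimum at the product end of the path. The whole step comes with a reaction energy that comes to -64.7 kcal/mol in electronic energy between the minima at the two ends of the path at B3LYP-D3(BJ)/def2-SVP in the gas phase. B3LYP-D3(BJ)/def2-SVP puts this step's reaction energy too high: on the same geometries ωB97M-V/def2-TZVP gives -73.1 kcal/mol.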